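Right, the step in front of me is `COC(=O)[C:5]#[N+:8][N-:4]C.COC[C:9]#[N:3]>>COC[c:9]1[n:4](C)[n:8][c:5](C(=O)OC)[n:3]1`. Two bonds have to form: C5-N3 and N4-C9. No bond has to break outright. C5-N8 and N3-C9 are drawn as triple bonds, and each ends up inside the new ring. The product holds a five-membered ring. Its atoms, in order, are N3, C5, N8, N4 and C9.

The step drawn here, read from left to right, is a 1,3-dipolar cycloaddition of a nitrile imine to a nitrile.

Partner A is `C[N-:4][N+:8]#[C:5]C(=O)OC`, which bears N4, C5 and N8, and partner B is `COC[C:9]#[N:3]`, which bears N3 and C9.

Now the groups. C5 carries the ester group. N4 carries a methyl group. C9 carries the methoxymethyl group. N8 sits between C5 and N4 and bears nothing else. N3 is the bare end of the cyano group. So the two new bonds are built at the same kind of atom pair: one joins carbon C5 to nitrogen N3, the other joins nitrogen N4 to carbon C9.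

That leaves me with open questions. How far apart are these atoms at the saddle point? Which new bond changes first? Does the path stop at an intermediate?

I start with distances. The saddle point has C5-N3 at 2.10 Å and N4-C9 at 2.41 Å at the transition state. The product has C5-N3 at 1.36 Å at the product end of the path and N4-C9 at 1.37 Å.

Next, the bonding itself. Charges are IAO charges and bond orders are Wiberg bond orders in the IAO basis, at B3LYP-D3(BJ)/def2-SVP. At the saddle point I read a C5-N3 bond order of 0.26 at the transition state and an N4-C9 bond order of 0.15. The bonds of the old skeleton carry an N8-N4 bond order of 1.48, a C5-N8 bond order of 1.98 and an N3-C9 bond order of 2.68. C5-N3 stands at 20% of its change in bond order, and N4-C9 stands at 12% of its change in bond order.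

On to the sequence. Along the path C5-N3 changes before N4-C9.

Where on the path does this point lie? The saddle point is early, and the path has a single stage.

Which partner gives electrons to the other? I compare the frontier orbitals in both directions. The gap from the HOMO of partner A to the LUMO of partner B at B3LYP-D3(BJ)/def2-SVP, 6.6 eV, and the gap from the HOMO of partner B to the LUMO of partner A at B3LYP-D3(BJ)/def2-SVP, 6.8 eV, are about the same.

How high is the climb? Barriers are counted from the complex of the two partners; unless something else is named they are given in free energy (harmonic, 1 atm), in the gas phase, at ωB97X-D/def2-TZVP//B3LYP-D3(BJ)/def2-SVP. The calculation gives a barrier of 17.5 kcal/mol in free energy (harmonic, 1 atm) above the complex of the two partners at ωB97X-D/def2-TZVP//B3LYP-D3(BJ)/def2-SVP in the gas phase.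

What does it cost to bend each partner into shape? The electronic distortion energy of partner A at B3LYP-D3(BJ)/def2-SVP in the gas phase, 14.0 kcal/mol, is larger than that of partner B, 1.3 kcal/mol. I set that against what the bent partners win back from each other. The 14.0 kcal/mol of electronic energy to distort partner A, the 1.3 kcal/mol of electronic energy to distort partner B and the electronic interaction energy of -12.1 kcal/mol between them add up to the barrier of 3.2 kcal/mol in electronic energy above the separated molecules at B3LYP-D3(BJ)/def2-SVP in the gas phase.

Where does the step end? The final number I need is a -68.6 kcal/mol reaction energy in free energy (harmonic, 1 atm) between the minima at the two ends of the path at ωB97X-D/def2-TZVP//B3LYP-D3(BJ)/def2-SVP in the gas phase.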